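`C[C:1](C)=[C:4]=O.CO[C:7]#[C:6]C>>CO[C:7]1=[C:6](C)[C:1](C)(C)[C:4]1=O`

`C[C:1](C)=[C:4]=O.C[C:6]#[C:7]c1ccco1>>C[C:1]1(C)[C:4](=O)[C:7](c2ccco2)=[C:6]1C`

One class holds both reactions shown: taken from left to right as drawn, either one is a [2+2] cycloaddition of a ketene with an alkyne to a cyclobutenone.

Both reactions share one left-hand molecule, the ketene `C[C:1](C)=[C:4]=O`, in which C1 carries two methyl groups and is double-bonded to C4, and C4 carries the oxygen. Its partner on the left-hand side is in each case an alkyne with the triple bond C7-C6 and a methyl group on C6: `CO[C:7]#[C:6]C` in the methoxy member, `C[C:6]#[C:7]c1ccco1` in the 2-furyl member. The right-hand side of each reaction is a single molecule, the cyclobutenone `CO[C:7]1=[C:6](C)[C:1](C)(C)[C:4]1=O` in the methoxy member and `C[C:1]1(C)[C:4](=O)[C:7](c2ccco2)=[C:6]1C` in the 2-furyl member. Its four-membered ring consists of C1, C4, C7 and C6. The new bonds are C1-C6 and C4-C7. C1-C4 drops to a single bond, and the triple bond C7-C6 becomes a double bond. The one group that is changed stands on C7: a methoxy group, bound through its oxygen, in the methoxy member, and a 2-furyl group, bound through a carbon of the furan ring, in the 2-furyl member. On the left-hand side C7 is an alkyne carbon, and on the right-hand side a ring carbon bonded to C4 and C6, so on both sides the group sits directly on an atom whose bonds change.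

Neither the level nor the medium changes: each number is a reaction energy at B3LYP-D3(BJ)/def2-SVP in the gas phase; lower means further towards the negative; at 1.0 kcal/mol or less apart, two reaction energies are too close to call; a reaction energy is, for both members, the difference between the separate, relaxed molecules of the two sides, left-hand side subtracted from right-hand side; reactants and products keep the structures optimised at B3LYP-D3(BJ)/def2-SVP, where their harmonic frequencies are computed as well; in the free energies the temperature is 298.15 K and each molecule is an ideal gas at 1 atm; where two molecules become one, the free motion of two is traded for vibration in one, and the entropy so lost puts the reaction energy in free energy above the electronic one.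

The methoxy member's reaction energy in electronic energy amounts to -56.7 kcal/mol, the 2-furyl member's to -49.5 kcal/mol; the methoxy member's reaction energy is the lower of the two, by 7.2 kcal/mol.

In free energy the reaction energy of the methoxy member is -39.2 kcal/mol and that of the 2-furyl member -32.0 kcal/mol; the two differ by 7.2 kcal/mol, with the methoxy member the lower.

Subtracting the methoxy member's reaction energy from the 2-furyl member's gives the energy of a formal exchange: the 2-furyl member's reaction forwards, the methoxy member's backwards.

As the kind of energy changes, the methoxy member's reaction energy shifts by +17.5 kcal/mol, the 2-furyl member's by +17.5 kcal/mol: the difference stays at +7.2 kcal/mol, the same to the tenth.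

In this class, where 83 pairs of 74 reactions are counted, by size, reaction energies shift by 15.9 kcal/mol in the median and differences change by 0.7 kcal/mol; eight in ten differences change by no more than 1.4 kcal/mol; a lower member is named in electronic energy in 77 pairs; in free energy that member stays lower in 70, gives way in none, and the call is too close in 7; this pair was itself counted for the class.

In the case of one more pair from this class, carry the difference in electronic energy over unchanged; eight times out of ten the difference in free energy lies within 1.4 kcal/mol of that; the ranking is kept in 70 of 77 ranked pairs; for a single reaction energy the median shift is 15.9 kcal/mol: at least twice a difference's 0.7 kcal/mol; whether the harmonic treatment is right in itself, these counts do not say.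

In this pair the difference is the same to the tenth at both settings, within the rule's 1.4 kcal/mol; the methoxy member stays the lower member, in electronic energy and in free energy.

How often such an estimate holds was counted on some computed cases of the class; for further cases it may hold less often.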